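How does the step `Brc1ccc([CH2:3][OH:7])cc1.C[C:8](C(F)(F)F)=[O:2]>>Brc1ccc([CH:3]=[O:7])cc1.C[C@@H:8](C(F)(F)F)[OH:2]` run, and how high is its barrier?

Let's start with what the drawing gives us. C3 carries a bromophenyl ring, the hydroxyl oxygen O7 and the hydrogen H3, and O7 carries H7. On the other partner, C8 carries a methyl group and a trifluoromethyl group and is double-bonded to O2. Comparing the two sides, H3 ends up on C8 and H7 ends up on O2. So H3-C3 and O7-H7 break, while H3-C8 and H7-O2 form. C3-O7 rises to a double bond and C8-O2 drops to a single bond.

The step drawn here, read from left to right, is an uncatalysed transfer of two hydrogens from an alcohol to a carbonyl group.

Before any numbers, consider what one might predict from these structures alone. The forecaster reasoned that the trifluoromethyl group should make C8 a much better hydride acceptor than an ordinary ketone carbon. The forecaster judged that a hydride shift between two carbons with no metal or acid at hand would still be costly. That cost was expected to set the barrier. The forecaster reasoned that proton motion between two oxygens should be cheap, and the hydride shift should be the hard part. O7-H7 should therefore change before H3-C3. The path should then run in two stages, proton first and hydride second. The transition state should still sit centrally overall.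

Now we can walk along the path. For the energies, energies are given in electronic energy at B3LYP-D3(BJ)/def2-SVP in the gas phase, unless something else is named, and a barrier is counted from the complex of the two partners. For the bonds, the bond orders are of Wiberg's kind, in the IAO basis and the charges are IAO charges.

Keep an eye on H3 and H7 as they travel between the partners. 27% into the stretch of the path in which the bonds change, the electronic energy at B3LYP-D3(BJ)/def2-SVP in the gas phase stands at 17.3 kcal/mol above the complex of the two partners; H3-C8 is 1.75 Å long (bond order 0.10), H7-O2 is 1.56 Å long (0.13), H3-C3 is 1.12 Å long (0.83), O7-H7 is 0.98 Å long (0.74).

Where does the transition state lie? The transition state lies at 56% of the stretch of the path in which the bonds change. The blind forecast that the transition state would be central holds: judged by how far the bond changes have come, the transition state is central.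

At that saddle point the calculation gives a barrier in electronic energy above the complex of the two partners at B3LYP-D3(BJ)/def2-SVP in the gas phase that comes to 27.5 kcal/mol. Beside it stands a barrier in electronic energy above the complex of the two partners at ωB97M-V/def2-TZVP//B3LYP-D3(BJ)/def2-SVP in the gas phase that comes to 34.0 kcal/mol. For the height of this climb, the blind forecast of 28.0 kcal/mol for the barrier in electronic energy above the complex of the two partners at B3LYP-D3(BJ)/def2-SVP in the gas phase was 0.5 kcal/mol too high, which counts as a hit.

Do the bonds change together or one after the other? The blind forecast that O7-H7 would change before H3-C3 along the path does not hold: along the path H3-C3 and O7-H7 change together. Take the two bonds that break: H3-C3 is half changed at 56% of the stretch of the path in which the bonds change, and O7-H7 is half changed at 59% of that stretch. The blind forecast that the path would run in two stages does not hold: along the path the bonds change in one stage.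

Beyond the transition state, the atoms to watch are C3 and O7. 74% into the stretch of the path in which the bonds change, the electronic energy at B3LYP-D3(BJ)/def2-SVP in the gas phase stands at 15.7 kcal/mol above the complex of the two partners; H3-C8 is 1.13 Å long (bond order 0.77), H7-O2 is 1.00 Å long (0.67), H3-C3 is 1.61 Å long (0.14), O7-H7 is 1.43 Å long (0.19).

At 74% of that stretch the path is not yet at its end: the energy there lies 25.6 kcal/mol above the minimum at the product end of the path. The calculation puts the whole step at a reaction energy of -9.9 kcal/mol in electronic energy between the minima at the two ends of the path at B3LYP-D3(BJ)/def2-SVP in the gas phase.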